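Two channels share one reactant, `[H]/[N:8]=[C:2](/[CH:9]=[C:5]=O)[CH:7]=C`. In it C2 carries the imine nitrogen N8, the vinyl group through C7, and the ketene arm made of C9, C5 and the oxygen. Both channels have the same loss at C2: C2-C7 breaks. Both have the same gain there too: C2-C9 rises to a double bond. In each product C2 is bonded to just two heavy atoms, C9 and N8.

The fork lies in the new partner of C7. Channel 1 is drawn as `[H]/N=[C:2](/[CH:9]=[C:5]=[O:3])[CH:7]=C>>[O+:3]#[C-:5].C=[CH:7][CH:9]=[C:2]=N`. Here C9-C7 forms and C9-C5 breaks, two bonds breaking in all and one forming, and C5-O3 rises to a triple bond. The product side holds two molecules: `[C-:5]#[O+:3]`, which carries C5 and O3, and `C=[CH:7][CH:9]=[C:2]=N`, in which C9 is bonded to both C7 and C2. Channel 2 is drawn as `[H]/[N:8]=[C:2](/[CH:9]=[C:5]=O)[CH:7]=C>>C=[CH:7][C:5](=O)[CH:9]=[C:2]=[NH:8]`. Here C7-C5 forms, one bond breaks and one forms, and C9-C5 drops to a single bond. The product side is one molecule, `C=[CH:7][C:5](=O)[CH:9]=[C:2]=[NH:8]`, in which C5 is bonded to both C7 and C9.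

How far has each changing bond come at each saddle point? How high is each barrier? What separates the two saddle points?

Charges are IAO charges and bond orders are Wiberg bond orders in the IAO basis, at B3LYP-D3(BJ)/def2-SVP on the data set's geometries. Three bonds of channel 1 carry the change in the carbon skeleton: C9-C7 has made 36% of its change in bond order at the transition state of channel 1, C9-C5 has made 83% of its change in bond order, and C2-C7 has made 31% of its change in bond order. Channel 2 has two such bonds: C7-C5 has made 61% of its change in bond order at the transition state of channel 2, and C2-C7 has made 49% of its change in bond order. In channel 2 the saddle point holds a ring of four of the labelled atoms, and a bond that is drawn alike in reactant and product, but whose computed order changes, lies outside it.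

The heights of the two saddle points come next. Throughout, barriers are counted from the reactant as the data set optimised it on its own; unless something else is named they are given in electronic energy, in the gas phase, at B3LYP-D3/TZVP. The energies are the RGD1 data set's own, at B3LYP-D3/TZVP; the set assigned each saddle point to its reaction with a trained classifier and reports no path followed from any of them at a DFT level; bond orders and charges are ours, at B3LYP-D3(BJ)/def2-SVP on the data set's geometries. For the two saddle points of this reactant, going from channel 1 to channel 2 lowers the barrier in electronic energy at B3LYP-D3/TZVP in the gas phase (above the reactant as the data set optimised it on its own) by 30.4 kcal/mol, from 78.3 kcal/mol to 47.9 kcal/mol. Channel 2 has the lower barrier of the two channels told here.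

What separates the two saddle points? Inside channel 1 the computed bond orders give this contrast: at the transition state of channel 1, C9-C7 is less advanced than C9-C5, and at the transition state of channel 1, C2-C7 is less advanced than C9-C5. As for the position of each saddle point between its two sides, the transition state is central in both channels.

The atoms that change partners can be set side by side through their charges. At the carbon of the ketene arm, the calculation places 0.20 e on C5 at the transition state of channel 1 and 0.38 e on C5 at the transition state of channel 2. At the vinyl carbon it places -0.12 e on C7 at the transition state of channel 1 and -0.22 e on C7 at the transition state of channel 2. At the carbon that carries the nitrogen, the optimised structures have 0.18 e on C2 at the transition state of channel 1 and 0.26 e on C2 at the transition state of channel 2.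

Last come the two reactions as a whole: the reaction energy in electronic energy at B3LYP-D3/TZVP in the gas phase (between the molecules of the two sides, each as the data set optimised it on its own) on channel 2, 1.9 kcal/mol, is lower than that on channel 1, 12.2 kcal/mol.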